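How high is the barrier of the step `Br[C:9]([CH:8]=[CH2:5])=[CH2:6].CCOC(=O)C[CH:3]=[O:1]>>CCOC(=O)C[C@@H:3]1[CH2:5][CH:8]=[C:9](Br)[CH2:6][O:1]1`, and what does that number depend on?

As drawn, bromine sits on C9 of the diene `[CH2:5]=[CH:8][C:9](=[CH2:6])Br`, next to the methylene end C6, and the other methylene end, C5, is attached to C8. The aldehyde `CCOC(=O)C[CH:3]=[O:1]` has its carbonyl at C3 and O1, and C3 carries a methylene group attached to the ethyl ester group. Two bonds form: C5-C3 and C6-O1. C8-C9 rises to a double bond, while C5-C8, C9-C6 and C3-O1 each drop to a single bond. The transition state is endo, with a ring of six reacting atoms. As drawn, from left to right, this step is a hetero-Diels-Alder reaction of a diene with a heterodienophile.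

The forecaster reasoned that the strong, polar pi bond of the aldehyde would make it a poor two-atom partner. It reasoned that no Lewis acid was present to lower the empty orbital. The forecaster argued that the ester group would pull only weakly through one saturated carbon. The forecaster concluded that this would be a demanding thermal step. The forecaster judged that losing the strong carbon-oxygen pi bond would leave the exchange of bonds downhill but less so than in an all-carbon analogue.

For the numbers, unless something else is named, an energy here is an electronic energy at ωB97M-V/def2-TZVP on geometries from B3LYP-D3(BJ)/def2-SVP in the gas phase and a barrier is counted from the separated molecules. The calculation finds a 24.0 kcal/mol barrier in electronic energy above the separated molecules at ωB97M-V/def2-TZVP//B3LYP-D3(BJ)/def2-SVP in the gas phase. The blind forecast of 27.0 kcal/mol for the barrier in electronic energy above the separated molecules at ωB97M-V/def2-TZVP//B3LYP-D3(BJ)/def2-SVP in the gas phase turned out 3.0 kcal/mol too high.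

With zero-point energy included, the step faces a 26.3 kcal/mol barrier in electronic energy with zero-point energy above the separated molecules at ωB97M-V/def2-TZVP//B3LYP-D3(BJ)/def2-SVP in the gas phase. The enthalpy of activation is the heat content of the saddle point minus that of the starting point, with zero-point and thermal energies and the pressure-volume term included. For this kind of energy the step has a 25.4 kcal/mol barrier in enthalpy above the separated molecules at ωB97M-V/def2-TZVP//B3LYP-D3(BJ)/def2-SVP in the gas phase. Free energy in the harmonic treatment shows a 39.8 kcal/mol barrier in free energy (harmonic, 1 atm) above the separated molecules at ωB97M-V/def2-TZVP//B3LYP-D3(BJ)/def2-SVP in the gas phase. With the low modes treated after Grimme, the step has a 40.8 kcal/mol barrier in free energy (low modes after Grimme, 1 atm) above the separated molecules at ωB97M-V/def2-TZVP//B3LYP-D3(BJ)/def2-SVP in the gas phase. In the harmonic treatment, a change of standard state leads to a 38.0 kcal/mol barrier in free energy (harmonic, 1 M) above the separated molecules at ωB97M-V/def2-TZVP//B3LYP-D3(BJ)/def2-SVP in the gas phase, and with the low modes after Grimme it leads to a 38.9 kcal/mol barrier in free energy (low modes after Grimme, 1 M) above the separated molecules at ωB97M-V/def2-TZVP//B3LYP-D3(BJ)/def2-SVP in the gas phase.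

Each of these barriers is counted from the separated molecules. The other starting point is the complex that the two molecules form. From there the calculation has a 28.5 kcal/mol barrier in electronic energy above the complex of the two partners at ωB97M-V/def2-TZVP//B3LYP-D3(BJ)/def2-SVP in the gas phase. Free energy from the same point gives a 31.6 kcal/mol barrier in free energy (low modes after Grimme, 1 M) above the complex of the two partners at ωB97M-V/def2-TZVP//B3LYP-D3(BJ)/def2-SVP in the gas phase. Counted from the complex of the two partners the barrier in electronic energy at B3LYP-D3(BJ)/def2-SVP in the gas phase is 6.7 kcal/mol higher than counted from the separated molecules. Keep basis-set superposition in mind: with a double-zeta basis, partners that sit close use each other's basis functions, so the complex and the saddle point both come out a few kcal/mol too low relative to the separated molecules.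

On where the step leads, the blind forecast of -17.0 kcal/mol for the reaction energy in electronic energy between the separate, relaxed molecules of the two sides at ωB97M-V/def2-TZVP//B3LYP-D3(BJ)/def2-SVP in the gas phase turned out 13.6 kcal/mol too high. The step has a reaction energy that comes to -30.6 kcal/mol in electronic energy between the separate, relaxed molecules of the two sides at ωB97M-V/def2-TZVP//B3LYP-D3(BJ)/def2-SVP in the gas phase. The path has a reaction energy that comes to -24.7 kcal/mol in electronic energy between the minima at the two ends of the path at ωB97M-V/def2-TZVP//B3LYP-D3(BJ)/def2-SVP in the gas phase. A second level gives a reaction energy that comes to -22.4 kcal/mol in electronic energy between the minima at the two ends of the path at B3LYP-D3(BJ)/def2-SVP in the gas phase.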